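What happens, bond by bond, when this ring meets the alkyne?

Let us begin with the drawing: `CC(=O)OC[C:5]1=[CH:6][CH2:1][CH2:3][CH:7]=[C:2]1C.Cl[C:4]#[CH:12]>>CC(=O)OC[c:5]1[cH:6][cH:1][cH:3][cH:7][c:2]1C.Cl[CH:4]=[CH2:12]`. The ring on the left has six carbons. C5 carries a methylene group bonded to the oxygen of an acetate ester, and its neighbour C2 carries a methyl group. C5 is double-bonded to C6, and C2 is double-bonded to C7. The two saturated ring carbons, C1 and C3, are bonded to each other; C1 is joined to C6 and C3 to C7. Neither ring substituent stands on C1 or C3. In the other partner, C4 bears the chlorine, C12 bears a hydrogen, and a triple bond joins the two.

Now compare the two sides. H1 leaves C1 and ends on C12, while H3 leaves C3 and ends on C4. So two bonds form, H1-C12 and H3-C4, and two break, H1-C1 and C3-H3. C12-C4 ends as a double bond, and C1-C3 gains double-bond character in the new benzene ring. The step drawn here, read from left to right, is a transfer of two hydrogens from a cyclohexadiene to an alkyne, drawn as one step.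

Before we walk along the path, two conventions. What follows is electronic energy at B3LYP-D3(BJ)/def2-SVP in the gas phase, with each barrier counted from the complex of the two partners, wherever nothing else is named. Charges are IAO charges and bond orders are Wiberg bond orders in the IAO basis.

Look at the four bonds H1-C12, H3-C4, H1-C1 and C3-H3. 26% of the way along the stretch of the path in which the bonds change, the electronic energy at B3LYP-D3(BJ)/def2-SVP in the gas phase lies 25.3 kcal/mol above the complex of the two partners; H1-C12 measures 1.76 Å (bond order 0.11), H3-C4 measures 1.75 Å (0.11), H1-C1 measures 1.13 Å (0.81), C3-H3 measures 1.12 Å (0.82).

Where along the path does the transition state lie? The transition state comes at 44% of the stretch of the path in which the bonds change. For the step the calculation shows a 29.8 kcal/mol barrier at B3LYP-D3(BJ)/def2-SVP in the gas phase, in electronic energy, above the complex of the two partners. Computed beside it stands a 38.2 kcal/mol barrier at ωB97M-V/def2-TZVP//B3LYP-D3(BJ)/def2-SVP in the gas phase, in electronic energy, above the complex of the two partners.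

How far have the four bonds come there? Early or late is judged here by the bond orders: on average the four forming and breaking bonds have come 31% of their way at the transition state (early under 40%, late over 60%), which makes it early; the place on the way, in per cent of the stretch, is a second measure. How do H1-C1 and H1-C12 stand against each other at the transition state? H1-C1 and H1-C12 are about equally far along at the transition state. And C3-H3 and H3-C4? C3-H3 and H3-C4 are about equally far along at the transition state.

Do the two new bonds change together or one after the other? Along the path H3-C4 and H1-C12 change together. And the two breaking bonds? Along the path C3-H3 and H1-C1 change together.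

Further on, read the same four labels once more, H1-C12 and H3-C4 on the alkyne side, H1-C1 and C3-H3 on the ring side. 75% of the way along the stretch of the path in which the bonds change, the electronic energy at B3LYP-D3(BJ)/def2-SVP in the gas phase lies 11.3 kcal/mol below the complex of the two partners; H1-C12 measures 1.10 Å (bond order 0.83), H3-C4 measures 1.09 Å (0.82), H1-C1 measures 1.73 Å (0.09), C3-H3 measures 1.66 Å (0.11). The path goes on beyond the point at 75% of that stretch: the energy there is still 51.1 kcal/mol above the minimum at the product end of the path. In the calculation the step has a -62.4 kcal/mol reaction energy at B3LYP-D3(BJ)/def2-SVP in the gas phase, in electronic energy, between the minima at the two ends of the path.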